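Look at what stands around the reacting atoms in this reaction: `COC(OC)/[C:8](=[CH:4]/[N-:7][N+:6]#[C:10]C)[CH3:3]>>COC(OC)[C:8](/[CH:4]=[N:7]\[N:6]=[CH:10]\C)=[CH2:3]`. What does C3 belong to? It is the carbon of a methyl group on C8, and C8 also bears a dimethoxymethyl group and a double bond to C4. What sits on C10? A methyl group of its own, and a triple bond to N6. The step drawn here, read from left to right, is a [1,6] shift of hydrogen from a methyl group, cis to the dipole on the far carbon of the vinyl group, to the nitrile carbon of an N-vinyl nitrile imine, giving an azine. This shift is one of two rival steps of this nitrile imine, and this calculation does not show it to beat the other, ring closure to a 4H-pyrazole.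

What do you have on each side? On the left stands `C[C:10]#[N+:6][N-:7]/[CH:4]=[C:8](\[CH3:3])C(OC)OC`, with a positive formal charge drawn on N6 and a negative one on N7, and N7 joined to the vinyl carbon C4. On the right stands `[CH2:3]=[C:8](/[CH:4]=[N:7]\[N:6]=[CH:10]\C)C(OC)OC`, the azine, which carries no formal charges. Which bonds are new, and which are gone? H3-C10 forms and H3-C3 breaks, as H3 passes from C3 to C10. How do the bonds between the heavy atoms read? C3-C8 rises to a double bond, and C3 is now a methylene end. C8-C4 drops to a single bond. C4-N7 rises to a double bond. N6-C10, triple on the left, is double on the right. On the product side, C10 carries the former H3, its methyl group and N6.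

The geometries come from B3LYP-D3(BJ)/def2-SVP and stay the same at both levels; the energies are electronic, in the gas phase; each reaction energy is taken between the reactant and the product, each at its lowest located minimum. The reaction energy of this step is -19.6 kcal/mol at B3LYP-D3(BJ)/def2-SVP, -24.5 kcal/mol at ωB97M-V/def2-TZVP; the shift is -4.9 kcal/mol. In this class, with 99 steps counted, the shift has its median at -7.2 kcal/mol; -8.6 kcal/mol to -5.9 kcal/mol holds eight of ten; this step, one of those counted, lies over that span. As to a further step of the class, the class's rule gives that step's reaction energy at ωB97M-V/def2-TZVP as the one at B3LYP-D3(BJ)/def2-SVP less 7.2 kcal/mol, usually to within 1.4 kcal/mol (how far that span reaches from its median); such a margin covers the move from one level to the other and says nothing of the error left at the second. For this step the rule yields -19.6 kcal/mol less 7.2 kcal/mol, that is -26.8 kcal/mol; the value computed at ωB97M-V/def2-TZVP is -24.5 kcal/mol, a gap of 2.3 kcal/mol, outside the margin; without the median shift the two values lie 4.9 kcal/mol apart.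

How often such an estimate holds was counted on some computed cases of the class; for further cases it may hold less often.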